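`C/[CH:6]=[CH:3]/[CH:5]=[CH:7]/Cl.C[CH:2]=[O:8]`

Take the ring of six atoms in which the bonds change, C6, C3, C5, C7, O8 and C2, and read it from the reaction as drawn: `C/[CH:6]=[CH:3]/[CH:5]=[CH:7]/Cl.C[CH:2]=[O:8]>>C[C@H:6]1[CH:3]=[CH:5][C@@H:7](Cl)[O:8][C@@H:2]1C`. As drawn, from left to right, this step is a hetero-Diels-Alder reaction of a diene with a heterodienophile. What do you start from? The diene `C/[CH:6]=[CH:3]/[CH:5]=[CH:7]/Cl` is an open chain with double bonds at C6-C3 and C5-C7; you find a methyl group on C6 and a chlorine atom on C7. The heterodienophile `C[CH:2]=[O:8]` is acetaldehyde, with its double bond at C2-O8 and a methyl group on C2. And the product? You get `C[C@H:6]1[CH:3]=[CH:5][C@@H:7](Cl)[O:8][C@@H:2]1C`, one molecule, a ring of five carbons and one oxygen. Which bonds are new? C6-C2 forms, and C7-O8 forms. What becomes of the double bonds you started with? C6-C3 drops to a single bond, C5-C7 drops to a single bond, and C2-O8 drops to a single bond, while C3-C5 rises to a double bond. In the product, C6, C7 and C2 are stereocentres, each with the configuration drawn. The level is B3LYP-D3(BJ)/def2-SVP in the gas phase, for geometries and harmonic frequencies too; both reaction energies are differences between the separate, relaxed molecules of the two sides, product side less reactant side; in this class two molecules become one. A correction of +5.8 kcal/mol leads from this step's reaction energy of -29.5 kcal/mol in electronic energy to -23.7 kcal/mol with zero-point energy. The correction is a change in zero-point energy, the energy that every vibration keeps even at absolute zero: one molecule made from two has more vibrations than the two had together. Over all 22,029 computed steps in which two molecules become one, whatever their class, none larger than 28 non-hydrogen atoms, the corrections centre on a median of +4.5 kcal/mol, with four in five between +3.4 kcal/mol and +5.6 kcal/mol; for a step whose class is not counted, that gives: electronic reaction energy plus 4.5 kcal/mol, margin 1.1 kcal/mol. That margin comes from the classes counted, most of them cycloadditions, and holds less often outside them. Set apart as this class, 648 counted steps show a median correction of +5.0 kcal/mol, with +3.4 kcal/mol to +5.7 kcal/mol for four in five; this step's own correction lies over that range. The reaction energy with zero-point energy of a further step of this class is estimated by its electronic reaction energy plus 5.0 kcal/mol, the margin being 1.6 kcal/mol (how far that range reaches from its median); what the margin covers is the correction's spread, not the error of a reaction energy. For this step the count of molecules alone leads to -25.0 kcal/mol, the calculation to -23.7 kcal/mol: a gap of 1.3 kcal/mol, outside the count's margin of 1.1 kcal/mol. The class's rule yields -29.5 kcal/mol plus 5.0 kcal/mol, that is -24.5 kcal/mol, and leaves 0.8 kcal/mol to the computed -23.7 kcal/mol: inside the class's margin of 1.6 kcal/mol; on this step the class's rule is the closer of the two; since the class's margin is the longer side of the class's range, a step beyond the end nearer the median can still lie inside that margin.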